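How high is the barrier of the step `C1CC[NH+:1]([C@]([O-:4])([C@H]([C@@H]2CCCN2C(CN)=O)N[C@H](C(N2[C@H](C(=O)O)CCC2)=O)C)OCC(F)(F)F)C1.c1[nH:9][c:10](=[O:7])ccc1>>C1CN(C(CN)=O)[C@H]([C@@H]([C@](OCC(F)(F)F)([N:1]2CCCC2)[OH:4])N[C@@H](C)C(N2CCC[C@H]2C(=O)O)=O)C1.[n:9]1[c:10](cccc1)[OH:7]`, and what do the changing bonds look like at the transition state?

Let us reason from the structures, as a forecaster did before seeing any number. The forecaster thought that separated charges on neighbouring groups would be poorly supported in the gas phase. It reasoned that the substrate should therefore be a high-energy species. The forecaster concluded that both proton transfers should be driven forward. It assumed that the trifluoroethoxy group would make O4 somewhat less basic and N1 more acidic. It still expected O4 to remain a strong base. The forecaster argued that the two partners should begin with short, strong contacts. The barrier was expected to be mainly the cost of compressing those contacts and reorganising the ring of atoms. The forecaster judged the alkoxide oxygen to be the strongest base present. It reasoned that O4 should pull H9 first and that O4-H9 should be fairly advanced at the saddle point. The transfer of H1 from N1 to O7 was expected to stand slightly behind. The forecaster pictured N1-H1 as only moderately stretched.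

Now let us read what the drawings themselves show. In the substrate, O4 carries a negative formal charge and N1 a positive one, and both are bonded to the same carbon. That carbon also bears the trifluoroethoxy oxygen, and N1 sits in a five-membered ring and carries H1. In the pyridone, H9 sits on N9, and O7 is double-bonded to C10. In the products, O4 bears the former H9, O7 bears the former H1, N1 is neutral, and N9 has no hydrogen. Two bonds form, O4-H9 and H1-O7, and two break, N1-H1 and N9-H9. O7-C10 drops to a single bond.

The drawing shows a proton relay through 2-pyridone that turns a zwitterionic tetrahedral adduct into the neutral form.

The source of the geometries and energies is a neural network potential, OrbMol v2.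

Gas-phase electronic energy is meant, measured from the starting minimum; at the reactant end the molecules form a single complex.

With that settled, we can take the energies. This step has a -3.1 kcal/mol reaction energy between the two end minima, where the products stay together as one complex. Your first question has this answer: the climb comes out as a 4.4 kcal/mol barrier. The blind guess of 3.0 kcal/mol for the barrier came out 1.4 kcal/mol too low. The barrier is counted from a single conformer and arrangement of the partners, and a lower one may exist.

Next come the distances, one proton at a time. For H9 on the oxygen of the adduct, the structures show O4-H9 measuring 0.99 Å at the product end of the path and an O4-H9 distance of 1.15 Å in the transition state. The forecast of 1.15 Å for O4-H9 proved right to the printed digit.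

On the pyridone nitrogen, the structures give an N9-H9 length of 1.05 Å at the start of the path and an N9-H9 distance of 1.35 Å at the saddle point. Now look at the bond that forms to O7, where the product has H1-O7 at 1.00 Å at the end of the path. H1-O7 in the transition state, 1.51 Å, is longer than O4-H9, 1.15 Å.

Lengths are only one way of describing these bonds, so let us add a second. Bond orders are Wiberg's, taken from GFN2-xTB. The two forming bonds come with a bond order of 0.50 for O4-H9 in the transition state and a bond order of 0.18 for H1-O7. The two breaking bonds come with a bond order of 0.71 for N1-H1 and a bond order of 0.36 for N9-H9. The carbon-oxygen bond of the pyridone comes with a bond order of 1.38 for O7-C10.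

One distance remains, on the proton bound to N1, and here the structures show N1-H1 measuring 1.04 Å at the start of the path and an N1-H1 distance of 1.09 Å at the saddle point. The guess of 1.18 Å for N1-H1 proved 0.09 Å too long. The potential mimics ωB97M-V with def2-TZVPD. The energy of the saddle point was lowered by three tenths of a kcal/mol, to match DFT on steps of this kind. The electronic energies hold no zero-point energy, while a hydrogen moves in this step.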